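Exam question: how high is the barrier of the step `C[O:6][C@H:4](C)[C@@H:2](C)[NH:9]N>>C[O:6][C@@H:2](C)[C@H:4](C)[NH:9]N`, and what is to be allowed for on a next step of its class? C4-N9 forms, C2-O6 forms, C4-O6 breaks and C2-N9 breaks. A carbon-nitrogen bond forms, a carbon-oxygen bond forms, a carbon-nitrogen bond breaks and a carbon-oxygen bond breaks: this pattern the step shares with the other members of its class, steps that start from one molecule, all from two public data sets, all recomputed alike. The sorting looks at the changing bonds and at which of them share an atom, at nothing beyond in the molecule; the members hold up to 10 non-hydrogen atoms. The reactant is an open chain of four carbons whose two inner atoms, C2 and C4, are the carbons that react. Each of these two bears one hydrogen and one methyl group, and each is a stereocentre as drawn. On C4 sits O6, the oxygen of a methoxy group; O6 bears that group's methyl carbon and no hydrogen. On C2 sits N9, the inner nitrogen of a hydrazine unit: N9 bears one hydrogen and an outer nitrogen, and the outer nitrogen bears two hydrogens. No atom carries a formal charge. O6 and N9 stand on neighbouring carbons, three bonds apart along the path through C4 and C2. At the saddle point the reacting atoms C2, C4, O6 and N9 form a ring of four atoms. The product is the enantiomer of the reactant, again an open chain of four carbons. New in it are the bonds C2-O6 and C4-N9: C2 now bears the methoxy group and C4 the hydrazine unit. Electronic energies in the gas phase, barriers from the minimum at the reactant end of the path; both levels on geometries from B3LYP-D3(BJ)/def2-SVP. From B3LYP/def2-SVP to B3LYP-D3(BJ)/def2-SVP this step's barrier goes from 80.6 kcal/mol to 80.5 kcal/mol: by -0.1 kcal/mol. Among the 107 steps of its class computed alike the median move is -0.2 kcal/mol; between -0.8 kcal/mol and +0.3 kcal/mol lie eight of ten: this step lies inside that span. In the median the class hardly moves, by -0.2 kcal/mol: what matters is the allowance; what carries over to a next step computed alike is the barrier at B3LYP/def2-SVP plus the class's median, with an allowance of 0.6 kcal/mol, as an estimate of the barrier at B3LYP-D3(BJ)/def2-SVP: the sum lay that near in eight of ten or more of the steps counted. This step's own barriers, 80.6 kcal/mol at B3LYP/def2-SVP and 80.5 kcal/mol at B3LYP-D3(BJ)/def2-SVP, differ by 0.1 kcal/mol; once the median is added the distance is 0.1 kcal/mol (the sum: 80.4 kcal/mol): within the allowance. This step is one of the 107 steps counted.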